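At the reactant end of the path stands one molecule, `ON[C:7](C[NH:4][CH2:2][CH3:5])=[O:1]`, with every bond as drawn. An ethyl group, made of C2 and C5, hangs on the amine nitrogen N4. One methylene group separates N4 from the carbonyl carbon C7, which carries O1 and the hydroxylamine nitrogen. H5 is one of the hydrogens on the terminal carbon C5. The products are `ON[C:7]1([OH:1])C[NH:4]1` and `[CH2:5]=[CH2:2]`, and comparing them with the reactant gives the list of changes. N4-C7 forms, so a ring of three atoms closes from N4, C7 and the methylene carbon between them. O1-H5 forms, which turns the carbonyl oxygen into a hydroxyl group. C5-H5 breaks and C2-N4 breaks, so the ethyl group leaves as ethene. C7-O1 drops to a single bond, and C2-C5 rises to a double bond. The six reacting atoms O1, C7, N4, C2, C5 and H5 form a ring at the transition state.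

The drawn structures leave several things open. How high is the barrier? Where on the path does the transition state lie? Does the closing of the small ring come with the loss of ethene or apart from it? How does the hydrogen pass from carbon to oxygen?

Two conventions are needed for the answers. On the energies, what follows is electronic energy at B3LYP-D3(BJ)/def2-SVP in the gas phase wherever nothing else is named, with each barrier counted from the minimum at the reactant end of the path. On the bonds, by bond order is meant the Wiberg bond order in the IAO basis.

The place to look at is the top of the profile, where all four bonds of the list can be read side by side. The calculation finds that at 61% of the stretch of the path in which the bonds change the electronic energy at B3LYP-D3(BJ)/def2-SVP in the gas phase is 84.8 kcal/mol above the minimum at the reactant end of the path, with N4-C7 at 1.54 Å (bond order 0.78), O1-H5 at 1.12 Å (0.54), C5-H5 at 1.56 Å (0.32), C2-N4 at 1.81 Å (0.56). For the height of the profile the calculation gives a barrier of 84.8 kcal/mol in electronic energy above the minimum at the reactant end of the path at B3LYP-D3(BJ)/def2-SVP in the gas phase. On the same geometries the calculation gives a barrier of 84.6 kcal/mol in electronic energy above the minimum at the reactant end of the path at ωB97M-V/def2-TZVP//B3LYP-D3(BJ)/def2-SVP in the gas phase.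

The position of this point is the next question, and according to the calculation judged by how far the bond changes have come, the transition state is late.

The hydrogen is held by two atoms there. For its transfer the calculation finds that along the path C5-H5 and O1-H5 change together.

Nitrogen N4 takes part in two of the changes, one bond to C7 and one to C2. For this pair the calculation finds that along the path N4-C7 changes before C2-N4.

What remains is the product end, where the three-membered ring and the departing ethene are to be inspected. There the calculation finds that at 98% of the stretch of the path in which the bonds change the electronic energy at B3LYP-D3(BJ)/def2-SVP in the gas phase is 68.0 kcal/mol above the minimum at the reactant end of the path, with N4-C7 at 1.46 Å (bond order 0.92), O1-H5 at 0.98 Å (0.78), C5-H5 at 1.92 Å (0.06), C2-N4 at 2.29 Å (0.11).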